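`[H]/[N:4]=[NH+:5]\[CH-:6]N.[CH4:9]`

The ring of atoms in which the bonds change, five reacting atoms at the saddle point, C6, N5, N4, H9 and C9, belongs to the step `[H]/[N:4]=[NH+:5]\[CH-:6]N.[CH4:9]>>N[CH:6]([NH:5][NH2:4])[CH3:9]`. A carbon-carbon bond forms, a hydrogen-nitrogen bond forms, a carbon-hydrogen bond breaks and a nitrogen-nitrogen double bond becomes a single bond: this pattern the step shares with the other members of its class, steps that start from two molecules, all from a public data set, all recomputed at one level. Membership goes by the changing bonds and by which of them share an atom, not by what else the molecules bear; the largest member has 9 non-hydrogen atoms. Two molecules enter the step. One is methane, `[CH4:9]`, in which C9 bears four hydrogens, H9 among them. The other, `[H]/[N:4]=[NH+:5]\[CH-:6]N`, is an open chain of four non-hydrogen atoms: N4, N5, C6 and an amino nitrogen attached to C6. N4 stands at the free end of the chain, bears one hydrogen and is linked to N5 by a double bond. N5 bears one hydrogen and the formal positive charge. C6, linked to N5 by a single bond, bears one hydrogen, the amino group and the formal negative charge. The two formal charges stand on neighbouring atoms and cancel, so the molecule as a whole is neutral. Methane carries no charge and no group beyond its hydrogens. At the carbon of methane, C9-H9 breaks. N4-H9 forms at the free end of the chain, C6-C9 forms at the negatively charged carbon, and N5-N4 drops to a single bond. The product, `[CH3:9][CH:6](N)[NH:5][NH2:4]`, is an uncharged open chain in which C6 now bears a methyl group and N4 a second hydrogen, H9. The two barriers are taken from the separated molecules; one level serves throughout, B3LYP-D3(BJ)/def2-SVP, for geometries and harmonic frequencies too; free energies are for ideal gases at 1 atm each, 298.15 K; in this class two molecules meet at the saddle point. To reach a free energy of activation the electronic barrier is corrected for zero-point energy, for thermal enthalpy and, through minus the temperature times its change, for entropy. This step has an electronic barrier of 31.4 kcal/mol; in free energy it stands at 38.9 kcal/mol: a correction of +7.5 kcal/mol. By itself the entropy term is +9.4 kcal/mol: two molecules that moved freely are one unit at the saddle point, and that motion is now vibration. The class is counted over 36 steps: their median correction is +9.2 kcal/mol, and four in five of them fall between +8.4 kcal/mol and +10.7 kcal/mol; the step told here lies under that range. On a further step of the class add 9.2 kcal/mol to the electronic barrier and keep a margin of 1.5 kcal/mol: that held in at least four of five counted steps. On this step the rule predicts 40.6 kcal/mol, the calculation finds 38.9 kcal/mol, 1.7 kcal/mol away, outside the margin.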